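How well can the barrier and the transition state of this ring closure be estimated from the structures alone?

Let us begin with what the forecaster could see and what it could not. It had the structures, the bonds that change, the level and the medium in front of it. The numbers of the calculation stayed hidden from it.

Here is what it had to look at: `C[C:6](=[O:5])[C:4](c1ccccn1)=[C:7]=[O:1].CO[C:3]#[CH:2]>>CO[c:3]1[c:7](=[O:1])[c:4](-c2ccccn2)[c:6](C)[o:5][cH:2]1`. As drawn, from left to right, this step is a [4+2] cycloaddition of an alpha-oxoketene with an alkyne to a 4H-pyran-4-one. Partner A is `C[C:6](=[O:5])[C:4](=[C:7]=[O:1])c1ccccn1`, which bears O1, C4, O5, C6 and C7, and partner B is `[CH:2]#[C:3]OC`, which bears C2 and C3.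

Read the drawing slowly. In partner A, O5 is doubly bonded to C6, C4 is doubly bonded to C7, and C7 is doubly bonded to O1. C4 bears the pyridyl ring and C6 bears the methyl group. In partner B, the methoxy group stands on C3, and C2 is the end of the alkyne that carries hydrogen. Two bonds form, O5-C2 and C7-C3. The product is drawn with a six-membered ring.

Now follow the forecaster. The forecaster judged the step to be strongly exothermic and expected an early transition state. It also expected the alkyne and ketene geometries to stay largely intact at that point. The forecaster reasoned that the methoxy group would make the alkyne a good partner for an electron-poor ketene, yet it judged that the polarity would be poorly matched with the methoxy carbon bonding to C7. The forecaster inferred the height of the barrier from this mismatch. The forecaster expected C7-C3 to be the shorter forming bond at the transition state because C7 should be so reactive; it expected O5-C2 to stay longer, with the lone pair of O5 only starting to engage C2.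

Turning to the calculation, the level is B3LYP-D3(BJ)/def2-TZVP//B3LYP-D3(BJ)/def2-SVP in the gas phase and the energies are given in electronic energy, unless something else is named; a barrier is counted from the complex of the two partners. The climb divides by partner: the 21.3 kcal/mol of electronic energy to distort partner A, the 10.7 kcal/mol of electronic energy to distort partner B and the electronic interaction energy of -10.1 kcal/mol between them add up to the barrier of 21.9 kcal/mol in electronic energy above the separated molecules at B3LYP-D3(BJ)/def2-SVP in the gas phase. From the complex, the calculation gives a barrier in electronic energy above the complex of the two partners at B3LYP-D3(BJ)/def2-TZVP//B3LYP-D3(BJ)/def2-SVP in the gas phase that comes to 26.1 kcal/mol. The blind forecast of 16.0 kcal/mol for the barrier in electronic energy above the complex of the two partners at B3LYP-D3(BJ)/def2-TZVP//B3LYP-D3(BJ)/def2-SVP in the gas phase lies 10.1 kcal/mol under the calculated value. The whole path comes with a reaction energy of -55.8 kcal/mol in electronic energy between the minima at the two ends of the path at B3LYP-D3(BJ)/def2-TZVP//B3LYP-D3(BJ)/def2-SVP in the gas phase.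

What does the saddle point look like? The path has a single stage, and the saddle point carries a single imaginary frequency of 479i cm-1. The carbon-carbon contact appears with C7-C3 at 2.00 Å at the transition state. The forecast of 2.15 Å for C7-C3 is 0.15 Å longer than the calculated value and counts as a hit. The oxygen end of the ring closure has O5-C2 at 2.21 Å. The forecast of 2.45 Å for O5-C2 is 0.24 Å longer than the calculated value. For scale, the path closes with O5-C2 at 1.35 Å at the product end of the path and C7-C3 at 1.48 Å.

Next come the electrons. For the charges and the bonds in between, by bond order is meant the Wiberg bond order in the IAO basis, by charge the IAO charge, at B3LYP-D3(BJ)/def2-SVP. On the orbital side, the gap from the HOMO of partner B to the LUMO of partner A at B3LYP-D3(BJ)/def2-SVP, 4.9 eV, is smaller than the gap from the HOMO of partner A to the LUMO of partner B at B3LYP-D3(BJ)/def2-SVP, 7.9 eV. Between the partners, partner B has given up 0.14 e of charge at the transition state, and partner A has taken up 0.14 e of charge at the transition state. The charges at the alkyne end start with C2 with a charge of -0.31 e at the reactant end of the path and go on to C2 with a charge of -0.16 e at the transition state.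

Inside the old bonds, the saddle point has a C2-C3 bond order of 2.30 and a C7-O1 bond order of 1.98. The motion across the saddle point divides as well: of the stretching of the two forming bonds in the imaginary mode, C7-C3 makes up 81%.

Finally, how far have the new bonds come? The bond order of C7-C3 at the transition state, 0.36, is larger than that of O5-C2, 0.19. In progress, C7-C3 stands at 35% of its change in bond order at the transition state, and O5-C2 stands at 18% of its change in bond order. On average the two forming bonds stand at 26% of their change in bond order. The blind forecast that the transition state would be early holds: the transition state is early.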